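`Cl[B:9](Cl)[CH2:7]/[CH:2]=[CH:5]/Br`

I start with the drawing. Two chlorines sit on B9. B9 is bonded to C7, a methylene carbon. C7 is joined to C2, C2 is double-bonded to C5, and C5 carries the bromine. That is the whole reacting chain. Here is the step: `Cl[B:9](Cl)[CH2:7]/[CH:2]=[CH:5]/Br>>Cl[B:9](Cl)[C@H:5](Br)[CH:2]=[CH2:7]`. I read the changes off it. B9-C5 forms. B9-C7 breaks. C7-C2 rises to a double bond. C2-C5 drops to a single bond. In the drawn product, C5 carries both B9 and the bromine, and C7 is a terminal methylene. As drawn, from left to right, this step is a 1,3-borotropic shift of an allylboron compound.

Now I ask what one would expect from these structures. The empty p orbital on boron should overlap the alkene pi system. The forecaster pictured B9 sliding across the allyl unit in a compact cycle over C5 and C7 at once. The forecaster concluded that no intermediate would be needed and that one transition state would carry the whole shift. The forecaster reasoned that the cyclic geometry would keep the two bond changes coupled so that neither would lead. It thought the transition state would be central, with the two boron-carbon distances comparable. The forecaster argued that the chlorines would make boron a weaker acceptor. It also reasoned that the bromine on C5 would make that carbon less nucleophilic. Both effects should add to the barrier.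

Now I walk the path. To fix the terms, here the level is B3LYP-D3(BJ)/def2-SVP in the gas phase, energies are told in electronic energy and a barrier is measured from the minimum at the reactant end of the path, save where something else is named. Also, the bond orders are of Wiberg's kind, in the IAO basis. I watch B9-C5 and B9-C7. In the calculation, at 23% of the stretch of the path in which the bonds change, the electronic energy at B3LYP-D3(BJ)/def2-SVP in the gas phase is 16.8 kcal/mol above the minimum at the reactant end of the path, with B9-C5 at 2.31 Å (bond order 0.19), B9-C7 at 1.59 Å (0.91).

Where does the transition state lie? 54% of the stretch of the path in which the bonds change lies before the transition state. The blind forecast that the transition state would be central holds: early or late is judged here by the bond orders: on average the two forming and breaking bonds have come 53% of their way at the transition state (early under 40%, late over 60%), which makes it central; the place on the way, in per cent of the stretch, is a second measure.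

How high is the climb? The calculation gives a 24.6 kcal/mol barrier at ωB97M-V/def2-TZVP//B3LYP-D3(BJ)/def2-SVP in the gas phase, in electronic energy, above the minimum at the reactant end of the path. Next to it stands a 27.7 kcal/mol barrier at B3LYP-D3(BJ)/def2-SVP in the gas phase, in electronic energy, above the minimum at the reactant end of the path. The blind forecast of 17.0 kcal/mol for the barrier in electronic energy above the minimum at the reactant end of the path at B3LYP-D3(BJ)/def2-SVP in the gas phase lies 10.7 kcal/mol under the calculated value.

Do the two boron-carbon bonds change as one, or in turn? B9-C5 has made half of its change by 46% of the stretch of the path in which the bonds change, and B9-C7 has made half of its change by 58% of that stretch. As for the sequence, the blind forecast that the two bonds would change together along the path has the numbers leaning against it: they put B9-C5 ahead, though not by enough on every measure for a firm call.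

How many stages does the path have? The forecast that the path would run in one stage holds: the path runs in one stage.

I go on beyond the saddle point and check B9-C5 and B9-C7 once more. The computed path has this: at 74% of the stretch of the path in which the bonds change, the electronic energy at B3LYP-D3(BJ)/def2-SVP in the gas phase is 21.6 kcal/mol above the minimum at the reactant end of the path, with B9-C5 at 1.61 Å (bond order 0.85), B9-C7 at 2.21 Å (0.26). At 74% of that stretch the path is not yet at its end: the energy there lies 22.5 kcal/mol above the minimum at the product end of the path. The whole step carries a -0.9 kcal/mol reaction energy at B3LYP-D3(BJ)/def2-SVP in the gas phase, in electronic energy, between the minima at the two ends of the path.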